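Which bonds have to be made and which broken in `O=[C:6]([CH:4]=[N+:7]=[N-:9])[CH2:1]Cc1ccoc1>>[N:9]#[N:7].O=[C:6]=[CH:4][CH2:1]Cc1ccoc1`? C1-C4 has to form; C1-C6 and C4-N7 have to break. Take nothing on trust and read the drawing atom by atom. C6 is the carbonyl carbon of the reactant, `[N-:9]=[N+:7]=[CH:4][C:6](=O)[CH2:1]Cc1ccoc1`, and it carries two carbons, C4 and C1. C4 has one hydrogen and is drawn with a double bond to N7. N7 bears a formal plus charge, and N9 bears a formal minus charge. C1 is a methylene carbon, and a second methylene links it to a five-membered ring with one oxygen. None of the ring atoms carries a label. On the right, N7 and N9 stand apart as `[N:9]#[N:7]`, and N7-N9 is drawn triple. C1 now sits on C4. C6 keeps its oxygen, and C6-C4 rises to a double bond in `O=C=CCCc1ccoc1`. Check the balance: every heavy atom on the left reappears on the right.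

As drawn, from left to right, this step is a Wolff rearrangement.

A drawing carries structures alone; numbers need a yardstick. Unless something else is named, an energy here is an electronic energy at B3LYP-D3(BJ)/def2-SVP in the gas phase, and a barrier is counted from the minimum at the reactant end of the path. Charges are IAO charges and bond orders are Wiberg bond orders in the IAO basis.

What do C4-N7, C1-C6 and C1-C4 show at a point on the climb? 24% into the stretch of the path in which the bonds change, the electronic energy at B3LYP-D3(BJ)/def2-SVP in the gas phase stands at 40.9 kcal/mol above the minimum at the reactant end of the path; C1-C4 is 2.36 Å long (bond order 0.07), C1-C6 is 1.55 Å long (0.90), C4-N7 is 1.92 Å long (0.50).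

Now to the top of the path. Where does the transition state lie? The transition state comes at 39% of the stretch of the path in which the bonds change. And how high is it? The calculation gives a barrier of 43.4 kcal/mol in electronic energy above the minimum at the reactant end of the path at B3LYP-D3(BJ)/def2-SVP in the gas phase. Beside it stands a barrier of 33.0 kcal/mol in electronic energy above the minimum at the reactant end of the path at ωB97M-V/def2-TZVP//B3LYP-D3(BJ)/def2-SVP in the gas phase. How far have the bond changes come there? Judged by how far the bond changes have come at the transition state, 39% on average (under 40% early, over 60% late), the transition state is early; the per cent of the stretch says where it lies on the way, which is another measure. Which of the three bonds has come furthest at that point? At the transition state, C1-C4 is less advanced than C4-N7, and at the transition state, C1-C6 is less advanced than C4-N7.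

A sceptic asks the same of the whole path. Do the bonds change together or one after the other? Along the path C1-C4 lags behind C4-N7, and along the path C1-C6 lags behind C4-N7. Where exactly does each bond pass its midpoint? C4-N7 is half changed at 17% of the stretch of the path in which the bonds change; C1-C4 is half changed at 64% of that stretch; C1-C6 is half changed at 62% of that stretch. The path runs in one stage.

C1 is the atom that moves, so look at it again. How do C1-C4 and C1-C6 compare past the transition state? 74% into the stretch of the path in which the bonds change, the electronic energy at B3LYP-D3(BJ)/def2-SVP in the gas phase stands at 27.6 kcal/mol above the minimum at the reactant end of the path; C1-C4 is 1.86 Å long (bond order 0.64), C1-C6 is 1.90 Å long (0.31), C4-N7 is 2.69 Å long (0.01).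

At 74% of that stretch the path is not yet at its end: the energy there lies 49.0 kcal/mol above the minimum at the product end of the path. The calculation gives a reaction energy of -21.4 kcal/mol in electronic energy between the minima at the two ends of the path at B3LYP-D3(BJ)/def2-SVP in the gas phase. With the geometries unchanged, a better level, ωB97M-V/def2-TZVP, gives this step a reaction energy of -31.7 kcal/mol.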